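What sits at the reacting atoms of `N#CC[C:1]#[N+:2][S-:8].C[CH:4]=[O:6]>>C[C@H:4]1[S:8][N:2]=[C:1](CC#N)[O:6]1`? C1 carries a methylene group that bears a cyano group, and C4 carries a methyl group and one hydrogen. The step drawn here, read from left to right, is a 1,3-dipolar cycloaddition of a nitrile sulfide to a carbonyl group.

Which molecules stand on each side? On the left, `N#CC[C:1]#[N+:2][S-:8]` is the nitrile sulfide: C1 is triply bonded to N2, which bears the formal positive charge, and S8, bonded to N2, bears the formal negative charge. Its partner `C[CH:4]=[O:6]` is an aldehyde with a double bond between C4 and O6. On the right stands one uncharged molecule, `C[C@@H]1OC(CC#N)=NS1`, with a five-membered ring that holds one oxygen, one nitrogen, one sulfur and two carbons.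

Which bonds differ between the sides? Two bonds form: C1-O6 and S8-C4. O6-C4 drops to a single bond. C1-N2, triple on the left, is drawn double on the right.

What does the drawing show at C4 in the product? C4 holds four different substituents and is drawn with one defined configuration.

The two levels differ in how the energy is computed, not in the structures: the geometries are those of B3LYP-D3(BJ)/def2-SVP; by reaction energy is meant the difference between the separate, relaxed molecules of the two sides; the energies are electronic, in the gas phase. For this step the calculation gives a reaction energy of -39.6 kcal/mol at B3LYP-D3(BJ)/def2-SVP and of -37.2 kcal/mol at B3LYP-D3(BJ)/def2-TZVP; the shift is +2.4 kcal/mol. For this class (63 counted steps), the shift has its median at +2.9 kcal/mol; +2.2 kcal/mol to +3.5 kcal/mol holds eight of ten; this step is among those counted and lies inside that span. Given a further step of the class, add 2.9 kcal/mol to its reaction energy at B3LYP-D3(BJ)/def2-SVP to estimate the one at B3LYP-D3(BJ)/def2-TZVP, with a margin of 0.7 kcal/mol (how far that span reaches from its median); that margin is on the change of level alone. Worked on this step, -39.6 kcal/mol plus 2.9 kcal/mol makes -36.7 kcal/mol, where B3LYP-D3(BJ)/def2-TZVP gives -37.2 kcal/mol; the two values lie 0.5 kcal/mol apart, inside the margin. B3LYP-D3(BJ)/def2-TZVP puts this step's reaction energy too high: on the same geometries ωB97M-V/def2-TZVP gives -47.5 kcal/mol.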